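The bonds to make in `C[C:2]#[N+:9][S-:6].N#CC/[N:4]=[CH:8]/c1ccccc1>>C[C:2]1=[N:9][S:6][N:4](CC#N)[C@@H:8]1c1ccccc1` are C2-C8 and S6-N4. On the left stand the two partners. In `C[C:2]#[N+:9][S-:6]`, a triple bond joins C2 to N9, and the sulfur S6 sits on the end of that chain. In `N#CC/[N:4]=[CH:8]/c1ccccc1`, a double bond joins N4 to C8, and C8 carries a phenyl ring. Nothing comes apart entirely. C8-N4 drops to a single bond. C2-N9, drawn triple on the left, is drawn double on the right. The formal plus on N9 and the formal minus on S6 are both gone in the product `CC1=NSN(CC#N)[C@@H]1c1ccccc1`. The new ring in that product has five atoms, and the cyano group stays out of it as drawn.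

As drawn, from left to right, this step is a 1,3-dipolar cycloaddition of a nitrile sulfide to an imine. This way round is computed here as a rival to the other one; whether partners of these two kinds take it in an experiment is not said here.

When I read a barrier from a calculation, I want to know where it was counted from and how it was obtained. That gives me three questions. How high is the climb to the saddle point? How far does that figure move when the same geometries go to another level? And where does the step end up?

The level is ωB97M-V/def2-TZVP//B3LYP-D3(BJ)/def2-SVP in the gas phase and the energies are given in electronic energy, unless something else is named; a barrier is counted from the separated molecules. The climb for this pair is a barrier in electronic energy above the separated molecules at ωB97M-V/def2-TZVP//B3LYP-D3(BJ)/def2-SVP in the gas phase that comes to 13.3 kcal/mol.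

Now keep the geometries and change only the way the energy is obtained. Side by side, the barrier in electronic energy above the separated molecules in the gas phase, always with the saddle point and the minima on both sides as optimised at B3LYP-D3(BJ)/def2-SVP, comes to 8.6 kcal/mol at B3LYP-D3(BJ)/def2-SVP, 15.5 kcal/mol at M06-2X/def2-TZVP, 7.2 kcal/mol at PBE0-D3(BJ)/def2-SVP, 9.9 kcal/mol at PBE0-D3(BJ)/def2-TZVP and 13.3 kcal/mol at ωB97M-V/def2-TZVP. Each of the others can also be set against the level that supplied the geometries. Taking them one at a time, in electronic energy in the gas phase, the change from B3LYP-D3(BJ)/def2-SVP to M06-2X/def2-TZVP//B3LYP-D3(BJ)/def2-SVP raises the barrier, counted from the separated molecules, by 6.9 kcal/mol. Next, in electronic energy in the gas phase, the change from B3LYP-D3(BJ)/def2-SVP to PBE0-D3(BJ)/def2-SVP//B3LYP-D3(BJ)/def2-SVP lowers the barrier, counted from the separated molecules, by 1.4 kcal/mol. Then, in electronic energy in the gas phase, the change from B3LYP-D3(BJ)/def2-SVP to PBE0-D3(BJ)/def2-TZVP//B3LYP-D3(BJ)/def2-SVP raises the barrier, counted from the separated molecules, by 1.3 kcal/mol. All of these figures belong to one and the same saddle point.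

That leaves the far end of the step, the ring itself. The path ends with a reaction energy in electronic energy between the minima at the two ends of the path at B3LYP-D3(BJ)/def2-SVP in the gas phase that comes to -12.4 kcal/mol. It also shows a reaction energy in electronic energy between the minima at the two ends of the path at ωB97M-V/def2-TZVP//B3LYP-D3(BJ)/def2-SVP in the gas phase that comes to -23.7 kcal/mol.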